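`CCOC(=O)[C@@H:7]([CH:4]=[CH2:2])[N+:1](C)(C)[O-:9]>>CCOC(=O)/[CH:7]=[CH:4]/[CH2:2][O:9][N:1](C)C`

`CC[C@H:7]([CH:4]=[CH2:2])[N+:1](C)(C)[O-:9]>>CC/[CH:7]=[CH:4]/[CH2:2][O:9][N:1](C)C`

Each of the two reactions drawn here, read from left to right, is a [2,3]-Meisenheimer rearrangement of an allylic amine oxide.

The single change between the two structures is the group on C7, one of the reacting atoms: the ethoxycarbonyl member has an ethoxycarbonyl group there, the ethyl member an ethyl group. Everything else in the two drawings is identical. Each reactant is an open-chain tertiary amine oxide. N1 carries a formal positive charge and bears two methyl groups, the formally negative O9 and C7. C7 is a stereocentre: besides N1 and the varied group, it holds one hydrogen and C4. C4 is double-bonded to C2, a terminal methylene carbon, and C7, C4 and C2 make up the allyl unit. In both reactions, C2-O9 forms and C7-N1 breaks. C2-C4 drops to a single bond, and C4-C7 rises to a double bond. The nitrogen-oxygen bond stays in place. Each product is an open-chain hydroxylamine ether with no formal charges: the dimethylamino nitrogen N1 sits on O9, O9 on C2, and C2 on C4. The double bond between C4 and C7 is drawn trans, and the varied group still stands on C7, which now bears one hydrogen.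

No lower barrier is named where the two lie within 1.0 kcal/mol; the two barriers have the same kind of zero: the reactant at its lowest located minimum; one set of geometries, from B3LYP-D3(BJ)/def2-SVP, serves both kinds of energy, and the harmonic frequencies come from there too; all barriers here come from one level, B3LYP-D3(BJ)/def2-SVP, in the gas phase; 298.15 K and 1 atm, ideal gas, are the conditions of the free energies.

For the ethoxycarbonyl member the barrier in electronic energy is 3.2 kcal/mol, for the ethyl member it is 10.6 kcal/mol: the two lie 7.4 kcal/mol apart, and the ethoxycarbonyl member has the lower barrier.

In free energy one finds a barrier of 2.7 kcal/mol for the ethoxycarbonyl member and of 9.5 kcal/mol for the ethyl member: the two lie 6.8 kcal/mol apart, and the ethoxycarbonyl member has the lower barrier.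

Between electronic energy and free energy the two barriers move by -0.5 kcal/mol (the ethoxycarbonyl member) and -1.1 kcal/mol (the ethyl member); the gap between the two, counted as the ethyl member's barrier less the ethoxycarbonyl member's, changes from +7.4 kcal/mol to +6.8 kcal/mol, by 0.6 kcal/mol.

For the 196 pairs counted in this class, which 103 reactions make up, by size, the median move is 1.2 kcal/mol for a barrier and 0.6 kcal/mol for a gap, and eight gaps of ten move by 1.0 kcal/mol or less; the order that is called in electronic energy, in 110 pairs, stands in free energy in 94, is turned round in none and is too close to call in 16; this pair is one of those counted.

If a further pair of this class is in question, the gap in free energy is usually found within 1.0 kcal/mol of the gap in electronic energy; a barrier by itself moves by 1.2 kcal/mol in the median, at least twice as far as a gap (0.6 kcal/mol); these numbers leave aside how near the harmonic treatment comes to the truth.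

This pair's gap moves by 0.6 kcal/mol, within the allowance of 1.0 kcal/mol; the order of the two holds, with the ethoxycarbonyl member the lower in electronic energy as in free energy.

How often such an estimate holds was counted on some computed cases of the class; for further cases it may hold less often.

Outside that comparison, on the same geometries, the more reliable ωB97M-V/def2-TZVP gives electronic barriers of 12.1 kcal/mol for the ethoxycarbonyl member and 21.1 kcal/mol for the ethyl member.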